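Two bonds have to be made in `COC(=O)[C:7]#[N+:3][S-:2].FC(F)(F)Oc1ccc([C:4]#[N:5])cc1>>COC(=O)[c:7]1[n:3][s:2][c:4](-c2ccc(OC(F)(F)F)cc2)[n:5]1`: C7-N5 and S2-C4. The drawing shows no bond that comes apart altogether; C7-N3 and N5-C4 stand as triple bonds on the left and as bonds of the ring on the right. As drawn, from left to right, this step is a 1,3-dipolar cycloaddition of a nitrile sulfide to a cyano group. What sits at the reacting atoms? C7 carries the methyl ester group and is tied to N3, which bears a formal positive charge, while S2 at the other end of that chain bears a formal negative charge. C4 carries a benzene ring with a trifluoromethoxy group in the para position. The product ring has five members: C7, N3, S2, C4 and N5.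

What has to be known next? Does the path pass through an intermediate on its way to that ring, or is there a single saddle point between the two sides? The path has a single stage, and the saddle point has a single imaginary frequency of 301i cm-1. How far apart are the atoms that must join at that point? The optimised structure shows lengths of 2.01 Å for C7-N5 and 2.83 Å for S2-C4 at the transition state. For scale, the finished ring has C7-N5 at 1.37 Å at the product end of the path and S2-C4 at 1.76 Å.

Distances are one measure, and bond orders are another. Charges are IAO charges and bond orders are Wiberg bond orders in the IAO basis, at B3LYP-D3(BJ)/def2-SVP. How much bonding exists between each pair of atoms? Here the bond order of C7-N5 at the transition state, 0.32, is larger than that of S2-C4, 0.18. And how much of the whole change does each figure stand for? In the calculation, C7-N5 has made 25% of its change in bond order at the transition state, and S2-C4 has made 16% of its change in bond order. The saddle point has a synchronicity of 0.77 at the transition state. What remains of the two triple bonds of the drawing? The same structure has a C7-N3 bond order of 2.14 at the transition state and an N5-C4 bond order of 2.59. Which motion carries the atoms across the saddle point? Of the stretching of the two forming bonds in the imaginary mode, C7-N5 makes up 70%.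

Do the joining atoms hold their charges on the way there? At the sulfur end, the calculation sets S2 with a charge of -0.06 e at the reactant end of the path beside S2 with a charge of -0.02 e at the transition state. The cyano nitrogen has N5 with a charge of -0.26 e at the reactant end of the path and N5 with a charge of -0.22 e at the transition state.

Where, then, does the saddle point lie between reactant and product? The transition state is early.

Only now can the energy be asked for: how high is the climb, and where does the step end? The setting, unless another is named: electronic energy, ωB97M-V/def2-TZVP//B3LYP-D3(BJ)/def2-SVP, the gas phase, with a barrier measured from the separated molecules. The climb comes out as an 8.4 kcal/mol barrier at ωB97M-V/def2-TZVP//B3LYP-D3(BJ)/def2-SVP in the gas phase, in electronic energy, above the separated molecules. The step ends with a -61.7 kcal/mol reaction energy at ωB97M-V/def2-TZVP//B3LYP-D3(BJ)/def2-SVP in the gas phase, in electronic energy, between the separate, relaxed molecules of the two sides.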